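Look at the drawn reaction on the board: `C1(CCN([CH2:1]C1)Sc1ccccc1)c1ccccc1.O=C1[N:3](C(=O)c2ccccc21)[O:7]>>c1ccc(SN2[CH:1]C[C@H](c3ccccc3)CC2)cc1.[N:3]1([OH:7])C(c2ccccc2C1=O)=O`. The substrate is a six-membered ring holding one nitrogen, and that nitrogen carries a sulfur with a phenyl group. A second phenyl group sits on the ring carbon opposite the nitrogen. C1 is the ring carbon next to the nitrogen, and it bears H1. The phthalimide oxyl has a five-membered ring with two carbonyl groups, fused to a benzene ring. Its ring nitrogen N3 carries O7. What changes between the two sides? C1-H1 breaks and H1-O7 forms. In kind, the step is a hydrogen atom transfer to the phthalimide N-oxyl radical.

What can you reason from the structures alone? The forecaster was shown the structures, the changing bonds, the method and what was asked, and no number. The forecaster reasoned that the nitrogen lone pair would weaken C1-H1 by overlapping with the developing radical centre. It thought the sulfur would compete for that lone pair only modestly. The forecaster argued that an electrophilic oxygen radical should pair well with a hydridic hydrogen beside nitrogen. Charge transfer from the nitrogen and sulfur lone pairs should stabilise the transition state. Loss of stretching zero-point energy would pull the electronic barrier down, and a tighter linear arrangement should cost some entropy. The forecaster concluded with a single figure for the free energy barrier.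

And the lengths? The forecaster pictured the hydrogen near the middle between C1 and O7. It reasoned that an oxygen-hydrogen bond is intrinsically shorter than a carbon-hydrogen bond, so C1-H1 should be somewhat longer than H1-O7 at the saddle.

Now to the calculation, with one note on its energies: the scale is gas-phase free energy (Grimme's treatment of low modes, 298 K, 1 atm), from the partners' complex. Energies and structures stem from a neural network potential, OrbMol v2. The potential imitates ωB97M-V/def2-TZVPD. A small network taught on related steps at the potential's target DFT level corrected each electronic energy.

How high does the barrier lie? You get a barrier of 13.1 kcal/mol. The blind forecast of 11.0 kcal/mol for the barrier was 2.1 kcal/mol too low. And how does the whole step balance? Here the computation returns a 6.5 kcal/mol reaction energy from start to end of the path, where the products stay together as one complex. The start is one located arrangement of the partners, in one conformer, which need not be the lowest.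

Take the oxygen side of the transferred hydrogen. The computed structure shows H1-O7 at 1.35 Å in the transition structure. The forecast of 1.24 Å for H1-O7 turned out 0.11 Å too short. Beside that stands H1-O7 at 0.99 Å at the product end of the path. What about N3-O7, the bond inside the radical partner? You read N3-O7 at 1.25 Å at the path's start, N3-O7 at 1.32 Å in the transition state and N3-O7 at 1.36 Å at the path's product end.

And the carbon side? The computed values are C1-H1 at 1.10 Å at the path's start and C1-H1 at 1.26 Å at the transition state. The forecast of 1.28 Å for C1-H1 turned out 0.02 Å too long. The correction enters the electronic energy only, and the thermal terms are the potential's own.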